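For the step `CC(C)[C:3]1=[CH:7][C@@H:9](C)[S:1](=O)(=O)[CH2:5]1>>CC(C)[C:3](/[CH:7]=[CH:9]\C)=[CH2:5].O=[S:1]=O`, how high is the barrier at each of three levels of theory, and by how much does the number differ between them?

C9-S1 breaks and C5-S1 breaks. No bond forms between atoms that were unbonded; C9-C7 rises to a double bond, C3-C5 rises to a double bond, and C7-C3 drops to a single bond. The step drawn here, read from left to right, is a cheletropic loss of sulfur dioxide from a 3-sulfolene to a diene.

In the reactant, S1 holds two oxygens and closes a five-membered ring through C5, C3, C7 and C9. C3 carries the isopropyl group, and C9 carries the methyl group and is a stereocentre. Once both sulfur-carbon bonds are gone, sulfur leaves with its two oxygens as sulfur dioxide. The carbons C5, C3, C7 and C9 remain as an open chain, the diene `C=C(/C=C\C)C(C)C`, with each group still on its own carbon.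

The saddle point of this step and the minima on both sides were optimised at B3LYP-D3(BJ)/def2-SVP; every other level here is a single point on those geometries. Three questions are open. How high is the barrier at the level of the geometries? What does the same saddle point give at B3LYP/def2-SVP, and what at PBE0-D3(BJ)/def2-SVP? And what separates the two sides of the reaction at each of them?

The level is B3LYP-D3(BJ)/def2-SVP in the gas phase and the energies are given in electronic energy, unless something else is named; a barrier is counted from the reactant at its lowest located minimum.

To begin with, the calculation finds a barrier in electronic energy above the reactant at its lowest located minimum at B3LYP-D3(BJ)/def2-SVP in the gas phase that comes to 23.7 kcal/mol. For the two sides, the step has a reaction energy of 13.6 kcal/mol in electronic energy between the separate, relaxed molecules of the two sides at B3LYP-D3(BJ)/def2-SVP in the gas phase.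

Next, as a single point on the same structures, the saddle point carries a barrier in electronic energy above the reactant at its lowest located minimum at B3LYP/def2-SVP//B3LYP-D3(BJ)/def2-SVP in the gas phase that comes to 24.5 kcal/mol. The two sides of the step stand at a reaction energy of 6.4 kcal/mol in electronic energy between the separate, relaxed molecules of the two sides at B3LYP/def2-SVP//B3LYP-D3(BJ)/def2-SVP in the gas phase. In electronic energy in the gas phase, the change from B3LYP-D3(BJ)/def2-SVP to B3LYP/def2-SVP//B3LYP-D3(BJ)/def2-SVP moves the barrier, counted from the reactant at its lowest located minimum, by 0.8 kcal/mol, which counts as about the same.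

Again as a single point on those structures, the same saddle point now comes with a barrier in electronic energy above the reactant at its lowest located minimum at PBE0-D3(BJ)/def2-SVP//B3LYP-D3(BJ)/def2-SVP in the gas phase that comes to 31.7 kcal/mol. For the two sides, the step has a reaction energy of 24.9 kcal/mol in electronic energy between the separate, relaxed molecules of the two sides at PBE0-D3(BJ)/def2-SVP//B3LYP-D3(BJ)/def2-SVP in the gas phase. In electronic energy in the gas phase, the change from B3LYP-D3(BJ)/def2-SVP to PBE0-D3(BJ)/def2-SVP//B3LYP-D3(BJ)/def2-SVP raises the barrier, counted from the reactant at its lowest located minimum, by 8.0 kcal/mol. Outside that comparison, ωB97M-V/def2-TZVP, which benchmarks usually find more accurate, gives this step a barrier of 39.2 kcal/mol and a reaction energy of +21.9 kcal/mol on the same geometries.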